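Notes to self on the hydrogen shift `OO/[N:1]=[CH:4]\O>>[H]/[O+]=[C-:4]\[NH:1]OO`. On seeing the structures, the forecaster thought of a hydrogen migrating from one end of a carbon-nitrogen double bond to the other. As drawn, the reactant `O/[CH:4]=[N:1]\OO` has H4 on C4, and C4 also bears a hydroxy group. N1 bears the hydroperoxy group. In the product `[H]/[O+]=[C-:4]\[NH:1]OO` the same hydrogen sits on N1, and C4 is drawn with a formal negative charge next to a positively charged oxygen. Two bonds change: N1-H4 forms and C4-H4 breaks.

Now the reasoning toward the guesses. The forecaster reasoned that the product should be a divalent carbon species, and that giving up a full octet at carbon would cost a good deal of energy. It reasoned that lone pairs on the hydroxy oxygen and on the nitrogen would soften this cost. It thought the hydroperoxy group would pull density from the nitrogen, which in the forecaster's view should make that atom a poorer place for the hydrogen to land. The forecaster pictured the hydrogen passing through a tight three-membered arrangement over a short bond, and it reasoned that this would push the barrier up further. On geometry, the forecaster expected the hydrogen to be roughly between the two heavy atoms. It argued that an energetically costly step should have a saddle point looking like the product, so the bond to carbon would be much stretched and the bond to nitrogen would be on its way to forming. The guess for the position of the transition state was therefore late.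

On to the calculation, geometry before anything else. Start with the hydrogen's old partner: the optimised reactant has C4-H4 measuring 1.09 Å at the reactant end of the path, and the saddle point has C4-H4 measuring 1.37 Å at the transition state. For this distance, the forecast of 1.33 Å for C4-H4 was 0.04 Å too short, which counts as a hit. The new partner comes next. The saddle point has N1-H4 measuring 1.25 Å, and the product minimum has N1-H4 measuring 1.02 Å at the product end of the path. The blind forecast of 1.30 Å for N1-H4 at the transition state was 0.05 Å too long, which counts as a hit. The saddle point is identified by a single imaginary frequency of 1628i cm-1, and of the stretching of the two forming and breaking bonds in the imaginary mode, N1-H4 makes up 55%. Also worth noting for later: the path runs in one stage.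

Energies need a convention, written down once: what follows is electronic energy at ωB97M-V/def2-TZVP on geometries from B3LYP-D3(BJ)/def2-SVP in the gas phase wherever nothing else is named, with each barrier counted from the minimum at the reactant end of the path. The product side comes with a 27.4 kcal/mol reaction energy in electronic energy between the minima at the two ends of the path at ωB97M-V/def2-TZVP//B3LYP-D3(BJ)/def2-SVP in the gas phase. For the climb I want all three functionals side by side: keeping the structures of the saddle point and of the minima on both sides as B3LYP-D3(BJ)/def2-SVP gave them, the barrier in electronic energy above the minimum at the reactant end of the path in the gas phase is 72.8 kcal/mol at B3LYP-D3(BJ)/def2-SVP, 71.2 kcal/mol at M06-2X/def2-TZVP and 69.9 kcal/mol at ωB97M-V/def2-TZVP. Regarding the height, the blind forecast of 69.0 kcal/mol for the barrier in electronic energy above the minimum at the reactant end of the path at ωB97M-V/def2-TZVP//B3LYP-D3(BJ)/def2-SVP in the gas phase was 0.9 kcal/mol too low, which counts as a hit.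

What remains is how the transition state looks in terms of bonding. A note on definitions: the bond orders are of Wiberg's kind, in the IAO basis and the charges are IAO charges, at B3LYP-D3(BJ)/def2-SVP. The migrating hydrogen is tied to both heavy atoms, with an N1-H4 bond order of 0.45 at the transition state and a C4-H4 bond order of 0.40. Converted to progress, N1-H4 has covered 51% of the way to its product bond order, and C4-H4 has covered 57% of the way to its product bond order. The calculation also yields a synchronicity of 0.95 at the transition state. For the overall measure, on average the two forming and breaking bonds stand at 54% of their change in bond order at the transition state. On where the saddle point sits along the path, the blind forecast that the transition state would be late does not hold: the transition state is central.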